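At the reactant end of the path, before any bond has started to change, the left side of the scheme holds one ring and the right side holds the two molecules that come from it: `CO[C:6]1=[CH:4][C@H:5](C)[C:9](=O)[O:3][CH2:2]1>>CO[C:6](/[CH:4]=[CH:5]\C)=[CH2:2].O=[C:9]=[O:3]`. As drawn, from left to right, this step is a retro-hetero-Diels-Alder loss of carbon dioxide from a 3,6-dihydro-2-pyranone to a diene.

What is the starting molecule? Drawn plainly it is `COC1=C[C@H](C)C(=O)OC1`, a six-membered ring of five carbons and one oxygen. Going round it, the atoms run C6, C4, C5, C9, O3, C2, and then back to C6. The one double bond inside the ring joins C6 and C4. C9 is a carbonyl carbon, with its carbonyl oxygen outside the ring, and it is bonded to O3 inside the ring. The ring therefore contains a cyclic ester, with C5 on its carbon side and C2 on its oxygen side.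

What do the reacting atoms carry? C6 bears the methoxy group and stands next to C2 and C4. C4 carries one hydrogen. C5 carries the methyl group and one hydrogen, and it is a stereocentre. C2 is a methylene carbon with two hydrogens and no other group.

Which bonds are cut? There are two. C5-C9 breaks, and C2-O3 breaks. Both lie in the ring, and they sit on opposite sides of the pair C9 and O3, which stay bonded to each other. The ring is thus cut in two places, and a piece of three atoms comes away: C9, O3 and the carbonyl oxygen. No bond forms between atoms that were apart in the reactant.

What becomes of the bonds that remain? C4-C6 drops to a single bond. C5-C4 rises to a double bond. C6-C2 rises to a double bond. O3-C9 rises to a double bond.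

What stands at the product end? One molecule is the diene `[CH2:2]=[C:6](/[CH:4]=[CH:5]\C)OC`, a chain that runs from C2 through C6 and C4 to C5 and on to the methyl group. C2 is now its methylene end, and the methoxy group still stands on C6, an inner carbon of the diene. As drawn, C6 and the methyl group are cis across the C4-C5 double bond, and C5 is no longer a stereocentre. The other molecule is carbon dioxide, `O=[C:9]=[O:3]`, with C9 at its centre between O3 and the former carbonyl oxygen.

How far a bond has come means the share that it has made of its change in Wiberg bond order between the path's two ends; energies are electronic, at B3LYP-D3(BJ)/def2-SVP, in the gas phase, counted from the minimum at the reactant end of the path. 44.2 kcal/mol up to the saddle point, -7.6 kcal/mol from end to end of the path. The saddle point has C5-C9 at 1.75 Å (bond order 0.64) and C2-O3 at 2.17 Å (bond order 0.31).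

There the two breaking bonds have come 50% of their way on the mean; in its class, 409 steps computed alike, the median is 53% and eight of ten lie between 50% and 56%: this step lies at the lower edge of that span, within a point of its end. Up to a reaction energy of -0.4 kcal/mol, their median, these steps make up the half with the lower reaction energies, with saddle points at a median of 53%; the other half at 54%: within a point of each other: in this class the two halves do not part; this step is of the half with the lower reaction energies. Beside two other classes computed alike, from the most downhill on, each with its median reaction energy and the median of how far the bonds have come at its saddle points: 274 steps of the kind a retro-Diels-Alder loss of dinitrogen from a 3,6-dihydropyridazine to a diene: -31.5 kcal/mol, 38%; 37 steps of the kind a transfer of two hydrogens from formic acid to an imine, drawn as one step: -17.3 kcal/mol, 50%; this step's own class, 409 steps: -0.4 kcal/mol, 53%. Of every 100 steps of this step's class 0 have the bond in C5-C9's place further along at the saddle point, 100 the one in C2-O3's place, and in 0 the two are level or no call can be made; in this step C2-O3 is the further along. Within 3 points of the median of this step's class: there lie eight of ten or more of its steps, and so much a next step of the class has to allow for.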